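The bonds that have to be made and broken in `C[C:10]([CH3:8])=[CH:9][CH-:7][N+:6]#[C:2]C1OCCO1>>C[C:10](=[CH2:8])/[CH:9]=[CH:7]\[N:6]=[CH:2]\C1OCCO1` are H8-C2, which forms, and H8-C8, which breaks. As drawn, from left to right, this step is a [1,6] shift of hydrogen from a methyl group, cis to the dipole on the far carbon of the vinyl group, to the nitrile carbon of a C-vinyl nitrile ylide, giving a 2-azatriene. The reactant carries a formal positive charge on N6 and a formal negative charge on C7, which bears one hydrogen and is joined to C9. N6 and C2 share a triple bond in this drawing. C2 bears no hydrogen; its one substituent is a five-membered ring with two oxygen atoms, attached through the ring carbon that stands between them. C9 bears one hydrogen and is doubly bonded to C10. C10, at the far end of the vinyl group, carries two methyl groups; C8 is the carbon of one of them and holds H8. The product has no formal charges. C8-C10 rises to a double bond, with C8 now a terminal methylene carbon. C9-C7 rises to a double bond, drawn with C10 and N6 cis, and C10-C9 drops to a single bond. C2 now bears the former H8 and is doubly bonded to N6. Counted from the reactant at its lowest located minimum: electronic energies, gas phase, geometries from B3LYP-D3(BJ)/def2-SVP throughout. From B3LYP-D3(BJ)/def2-SVP to ωB97M-V/def2-TZVP this step's barrier goes from 13.6 kcal/mol to 16.6 kcal/mol: by +3.0 kcal/mol. The moves of 166 steps computed alike in its class have the median +2.8 kcal/mol; eight of ten moves range from +2.0 kcal/mol to +3.6 kcal/mol: this step lies inside that span. For a next step computed alike, put the ωB97M-V/def2-TZVP barrier at the B3LYP-D3(BJ)/def2-SVP barrier plus the class's median, allowance 0.8 kcal/mol: in the class itself that held for eight of ten or more of the steps. By themselves this step's two barriers differ by 3.0 kcal/mol; after the median is added the sum, 16.4 kcal/mol, stands 0.2 kcal/mol away, within the allowance. This step belongs to the 166 steps counted.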